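Bonds to make and break, by their labels, come off this drawing: `C=C[C:5]#[N+:4][O-:6].C[CH:1]=[S:9]>>C=C[C:5]1=[N:4][O:6][C@@H:1](C)[S:9]1`. As drawn, from left to right, this step is a 1,3-dipolar cycloaddition of a nitrile oxide to a thiocarbonyl group. The left side has two molecules. The nitrile oxide `C=C[C:5]#[N+:4][O-:6]` has a triple bond between C5 and N4, with the formal plus charge on N4 and the formal minus charge on O6. A vinyl group sits on C5. The thioaldehyde `C[CH:1]=[S:9]` has a double bond between C1 and S9, and C1 carries a methyl group and one hydrogen. The right side is one molecule, `C=C[C:5]1=[N:4][O:6][C@@H:1](C)[S:9]1`, with a five-membered ring of C5, N4, O6, C1 and S9. Two bonds form: C5-S9 joins the nitrile oxide's carbon to the sulfur, and O6-C1 joins its oxygen to the thiocarbonyl carbon. No bond breaks outright. S9-C1 drops to a single bond. C5-N4 is drawn as a double bond on the product side. The product as drawn has no formal charges on N4 and O6. C1 is a stereocentre in the product, drawn as one of its two mirror forms. Energies, geometries and harmonic frequencies alike come from B3LYP-D3(BJ)/def2-SVP, gas phase; each reaction energy is the difference between the separate, relaxed molecules of the two sides: what the product side has, less what the reactant side has; the class is one in which two molecules become one. This step has an electronic reaction energy of -42.4 kcal/mol; with zero-point energy it stands at -38.6 kcal/mol: a correction of +3.8 kcal/mol. Every vibration keeps some energy even at absolute zero, its zero-point energy; where two molecules join, part of their translation and rotation turns into new vibrations, which add to the product side's zero-point energy. Whatever the class, over 22,029 computed steps in which two molecules become one, the largest with 28 non-hydrogen atoms, around a median of +4.5 kcal/mol, four in five of the corrections lie from +3.4 kcal/mol to +5.6 kcal/mol; a step of an unknown class can go by this: add 4.5 kcal/mol to its electronic reaction energy, give or take 1.1 kcal/mol. That count is mostly of cycloadditions, though, and a whole class of any kind can lie outside its margin. Narrowed to this class (71 counted steps) the median correction is +3.1 kcal/mol and four in five fall between +2.5 kcal/mol and +4.1 kcal/mol; the step told here stands inside that range. The class's rule gives a further step's reaction energy with zero-point energy as its electronic reaction energy plus 3.1 kcal/mol, give or take 1.0 kcal/mol, as far as that range reaches from the median; what the margin covers is the correction's spread, not the error of a reaction energy. Here the rule by the count of molecules yields -37.9 kcal/mol and the calculation -38.6 kcal/mol: a gap of 0.7 kcal/mol, inside that rule's margin of 1.1 kcal/mol. With the class known, -42.4 kcal/mol plus 3.1 kcal/mol comes to -39.3 kcal/mol, which leaves 0.7 kcal/mol to the computed -38.6 kcal/mol, inside the class's margin of 1.0 kcal/mol; here the two rules come equally near. On the same geometries the more reliable ωB97M-V/def2-TZVP gives this step an electronic reaction energy of -49.8 kcal/mol.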